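Student: How high is the barrier when `CC(C#N)[C:2](=O)[N:6]([CH3:3])O` splits into `CC(C#N)C=O` and `C=NO`, and what does the transition state look like?

Tutor: Let us begin with somebody who saw only the drawn structures. The forecaster thought at once of a small ring that a hydrogen would have to cross. The drawing says what has to happen. H3 sits on the methyl carbon C3, which is bonded to N6, and N6 is bonded to the carbonyl carbon C2. In the products the former H3 is on C2, and N6 and C3 belong to a separate molecule. So C3-H3 breaks, C2-H3 forms and N6-C2 breaks, and the four atoms C2, N6, C3 and H3 make up the ring.

The forecaster reasoned that a hydrogen bridging two centres in such a ring could not travel in a straight line. It reasoned that orbital overlap around the ring would be poor. The forecaster argued that N6-C2 would give up the stabilisation of an amide bond as it stretched. It thought that the methyl carbon would be a reluctant giver of hydrogen, and that C2 would be a reluctant taker until the bond to nitrogen had largely gone. The help from the hydroxyl group on N6 was expected to be limited. From all this the forecaster concluded that the barrier should be a costly one.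

On the look of the saddle point, the forecaster reasoned that the hydrogen would have to be largely handed over before C2 could take it. The transition state should therefore lie toward the product side. The new bond to C2 was expected to be fairly short already, and N6-C2 was expected to be stretched well past its amide length.

Now the geometry from the calculation. The new bond comes out with C2-H3 at 1.29 Å at the transition state, against C2-H3 at 1.12 Å at the product end of the path. The blind forecast of 1.40 Å for C2-H3 at the transition state is 0.11 Å longer than the calculated value and counts as a hit. The old bond to hydrogen starts with C3-H3 at 1.09 Å at the reactant end of the path and shows C3-H3 at 1.52 Å at the transition state. For the amide bond the optimised structures have N6-C2 at 1.35 Å at the reactant end of the path and N6-C2 at 1.76 Å at the transition state. On this stretch, the forecast of 1.95 Å for N6-C2 is 0.19 Å longer than the calculated value.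

Lengths tell only part of it, and bond orders tell how far each bond has come. A word on terms: by bond order is meant the Wiberg bond order in the IAO basis, by charge the IAO charge, at B3LYP-D3(BJ)/def2-SVP. Counted that way, C2-H3 has made 58% of its change in bond order at the transition state, and N6-C2 has made 57% of its change in bond order. For the bond that H3 leaves, C3-H3 has made 68% of its change in bond order. Over the ring as a whole, the three forming and breaking bonds have made 61% of their change in bond order on average. As to where the saddle point lies, the blind forecast that the transition state would be late holds: this is a late transition state.

That leaves your question about the height. For the energies, the level is M06-2X/def2-TZVP//B3LYP-D3(BJ)/def2-SVP in the gas phase and the energies are given in electronic energy, unless something else is named; a barrier is counted from the minimum at the reactant end of the path. The products lie at a 25.0 kcal/mol reaction energy in electronic energy between the minima at the two ends of the path at M06-2X/def2-TZVP//B3LYP-D3(BJ)/def2-SVP in the gas phase. The climb itself is a barrier in electronic energy above the minimum at the reactant end of the path at M06-2X/def2-TZVP//B3LYP-D3(BJ)/def2-SVP in the gas phase that comes to 86.8 kcal/mol. The blind forecast of 68.0 kcal/mol for the barrier in electronic energy above the minimum at the reactant end of the path at M06-2X/def2-TZVP//B3LYP-D3(BJ)/def2-SVP in the gas phase lies 18.8 kcal/mol under the calculated value.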